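Two methoxymethyl groups sit on one reacting carbon and a methyl group on another, as the drawing shows: `COC[C:2](COC)=[C:6]=O.C[C:3]#[CH:5]>>COC[C:2]1(COC)[C:6](=O)[C:3](C)=[CH:5]1`. As drawn, from left to right, this step is a [2+2] cycloaddition of a ketene with an alkyne to a cyclobutenone. The ketene `COC[C:2](COC)=[C:6]=O` has C2 as its outer carbon, doubly bonded to C6, and C6 is in turn doubly bonded to oxygen. Each methoxymethyl group is bound to C2 through its methylene carbon, which carries the ether oxygen, and C2 bears no hydrogen. The alkyne `C[C:3]#[CH:5]` has a triple bond, C3-C5, with the methyl group on C3 and a hydrogen on C5. Two bonds form: C2-C5 joins the disubstituted ketene carbon to the hydrogen-bearing alkyne carbon, and C6-C3 joins the carbonyl carbon to the methyl-bearing alkyne carbon. In the same step C2-C6 drops to a single bond, and C3-C5, triple in the alkyne, is drawn double in the product `COC[C:2]1(COC)[C:6](=O)[C:3](C)=[CH:5]1`. The four-membered ring of that product runs through C2, C5, C3 and C6, with C6 as its carbonyl carbon, flanked by C2 and C3. Barriers are heights above the separated molecules; one level serves throughout, B3LYP-D3(BJ)/def2-SVP, and the energies are electronic; no structure was relaxed in a solvent model: each such model acts on the gas-phase geometries as they are. In the gas phase this step's barrier is 25.9 kcal/mol; in a conductor-like polarizable continuum model of acetonitrile it is 24.3 kcal/mol: the change of medium shifts the barrier by -1.6 kcal/mol. Across the 80 steps counted in this class, the shifts centre on a median of -1.7 kcal/mol, with eight of ten inside -3.2 kcal/mol to -0.4 kcal/mol; this step is one of the counted; it lies within that span. Should a further step of the class come up, the estimate of the barrier in the conductor-like model of acetonitrile is the value in the gas phase less 1.7 kcal/mol; the margin that goes with the estimate is 1.5 kcal/mol, the farthest that the span runs from its median; the margin speaks of the shift alone and leaves open whether the continuum model is right; at 1.5 kcal/mol the margin is over half of the median's 1.7 kcal/mol: the rule says which way the barrier shifts rather than how far. Worked through for this step, 25.9 kcal/mol less 1.7 kcal/mol equals 24.2 kcal/mol, while the conductor-like model of acetonitrile gives 24.3 kcal/mol; the two lie 0.1 kcal/mol apart, inside the margin; without the 1.7 kcal/mol of the rule the gap is 1.6 kcal/mol.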